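Straight off the drawing, `O=[C:8]1[CH2:6][C@@:5](c2ccc(F)cc2)(C(F)(F)F)[O:3]1>>O=[C:8]=[CH2:6].Fc1ccc([C:5](C(F)(F)F)=[O:3])cc1`: C5 carries a para-fluorophenyl group and a trifluoromethyl group, and its other two neighbours are the ring atoms C6 and O3.

As drawn, from left to right, this step is a [2+2] cycloreversion of a beta-lactone to a ketene and a carbonyl compound.

The reactant, `O=[C:8]1[CH2:6][C@@:5](c2ccc(F)cc2)(C(F)(F)F)[O:3]1`, is one molecule with one four-membered ring, made of three carbons and one oxygen. Going round the ring: C8, C6, C5, O3, and back to C8. C8 is the lactone carbonyl carbon. It bears an exocyclic oxygen that has no label, and its two ring neighbours are C6 and O3. C6 is a methylene with two hydrogens, linking C8 to C5. O3 is the ring oxygen, singly bonded to C5 and to C8. C5 bears no hydrogen. Its four substituents are all different, which makes it the one stereocentre of the molecule, and the drawing gives it a defined configuration. The aryl ring carries its fluorine para to C5.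

Two ring bonds break, and they share no atom: C6-C5 and O3-C8. The step forms no bond between atoms that were apart. C6-C8 rises to a double bond, and C5-O3 rises to a double bond. The ring is gone, and one molecule has become two. One product, `[CH2:6]=[C:8]=O`, is ketene: C8 now bears two double bonds, one to C6 and one to its oxygen, and C6 is a terminal methylene. The other, `[O:3]=[C:5](c1ccc(F)cc1)C(F)(F)F`, is a ketone: O3 is now its carbonyl oxygen, and C5 bears that oxygen, the aryl ring and the trifluoromethyl group. Neither product has a stereocentre.

In this class one molecule passes through the saddle point; level, geometries and harmonic frequencies: B3LYP-D3(BJ)/def2-SVP; an ideal gas, 298.15 K, 1 atm; barriers count from the reactant at its lowest located minimum.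

A Gibbs free energy of activation adds to the electronic barrier the changes in zero-point energy, thermal enthalpy and, times minus the temperature, entropy.

A correction of -2.9 kcal/mol leads from 52.3 kcal/mol in electronic energy to 49.4 kcal/mol in free energy.

One molecule keeps its translation and nearly all its rotation: the entropy term alone comes to -0.6 kcal/mol.

Four in five of 166 counted reactions of the class show a correction from -4.2 kcal/mol to -2.7 kcal/mol, median -3.4 kcal/mol; here it lies inside that range.

A margin of 0.8 kcal/mol around the electronic barrier less 3.4 kcal/mol took in at least four in five of these reactions: keep it for a further reaction.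

What the median correction gives here, 48.9 kcal/mol, misses the computed 49.4 kcal/mol by 0.5 kcal/mol: inside the margin.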